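`C/[N:3]=[N:2]/[O:4][C:9](N)=O`

Three atoms carry the whole event: N2, O4 and C9, which form a ring of three at the saddle point. What do the structures say about them? In the reactant `C/[N:3]=[N:2]/[O:4][C:9](N)=O` the carbamoyl carbon C9 hangs on O4, and O4 is bound to N2. In the product `C/[N:3]=[N+:2](/[O-:4])[C:9](N)=O` the same carbon sits on N2, which now bears a formal positive charge, while O4 keeps its link to N2 and bears a formal negative charge. So C9-O4 breaks and C9-N2 forms, and the carbamoyl group moves from the oxygen to the neighbouring nitrogen. The methyl group on N3 and the amino group on C9 stay where they are drawn.

What has to be known next? How high the saddle point lies, and where the product lies against the reactant. A height means nothing until its terms are fixed, and they are these: unless something else is named, an energy here is an electronic energy at B3LYP-D3(BJ)/def2-SVP in the gas phase, and a barrier is counted from the minimum at the reactant end of the path. The saddle point and the minima on both sides were optimised there, and every other level is a single point on those structures.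

On these terms the calculation gives a 47.4 kcal/mol barrier in electronic energy above the minimum at the reactant end of the path at B3LYP-D3(BJ)/def2-SVP in the gas phase. For the product it gives a reaction energy of 14.2 kcal/mol in electronic energy between the minima at the two ends of the path at B3LYP-D3(BJ)/def2-SVP in the gas phase.

How much of this belongs to the dispersion term? With the term left out, the calculation gives a 48.0 kcal/mol barrier in electronic energy above the minimum at the reactant end of the path at B3LYP/def2-SVP//B3LYP-D3(BJ)/def2-SVP in the gas phase. Stated as a shift, at B3LYP-D3(BJ)/def2-SVP, in electronic energy, the D3(BJ) dispersion term moves the barrier, counted from the minimum at the reactant end of the path, by 0.6 kcal/mol, which counts as about the same. The reaction energy also has to be asked for again, and the calculation gives a reaction energy of 15.9 kcal/mol in electronic energy between the minima at the two ends of the path at B3LYP/def2-SVP//B3LYP-D3(BJ)/def2-SVP in the gas phase.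

What happens when functional and basis set both change? The next level in line yields a 52.5 kcal/mol barrier in electronic energy above the minimum at the reactant end of the path at M06-2X/def2-TZVP//B3LYP-D3(BJ)/def2-SVP in the gas phase. Set against the starting value, going from B3LYP-D3(BJ)/def2-SVP to M06-2X/def2-TZVP//B3LYP-D3(BJ)/def2-SVP, in electronic energy in the gas phase, raises the barrier, counted from the minimum at the reactant end of the path, by 5.1 kcal/mol. Where does the product stand now? The calculation gives a reaction energy of 20.8 kcal/mol in electronic energy between the minima at the two ends of the path at M06-2X/def2-TZVP//B3LYP-D3(BJ)/def2-SVP in the gas phase.

One functional remains, with the same basis set as the one just used. Does it give another height for the same three-atom ring? The calculation gives a 50.8 kcal/mol barrier in electronic energy above the minimum at the reactant end of the path at ωB97M-V/def2-TZVP//B3LYP-D3(BJ)/def2-SVP in the gas phase. For the product it gives a reaction energy of 20.9 kcal/mol in electronic energy between the minima at the two ends of the path at ωB97M-V/def2-TZVP//B3LYP-D3(BJ)/def2-SVP in the gas phase. As for the barrier against the level of the geometry, going from B3LYP-D3(BJ)/def2-SVP to ωB97M-V/def2-TZVP//B3LYP-D3(BJ)/def2-SVP, in electronic energy in the gas phase, raises the barrier, counted from the minimum at the reactant end of the path, by 3.4 kcal/mol.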